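Begin with what you can read off the drawing, `C[C:1]1(C)[C:4](=O)[CH:6]=[C:8]1c1ccccc1F>>C[C:1](C)=[C:8](c1ccccc1F)[CH:6]=[C:4]=O`. C1 carries two methyl groups and is bonded to the carbonyl carbon C4 and to C8. C8 carries an ortho-fluorophenyl group. C6 carries one hydrogen and is bonded to C4 and, by a double bond, to C8.

So what do you have on the left? A four-membered ring, a cyclobutenone: one ring carbon is a ketone carbon, two others share a carbon-carbon double bond, and the remaining one is quaternary, with no hydrogen on it.

Now look at the right-hand side. Is the ring still there? No, you have an open chain. Which connection has gone? Walk along the atoms and check. C1 is still bonded to C8, C8 to C6, and C6 to C4. The one connection missing is the one that closed the ring, so C4-C1 breaks.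

What happens to the other bonds? Count them around each carbon. On the left, C4 has single bonds to C1 and C6 and a double bond to oxygen. On the right, C4 has two double bonds, one to oxygen and one to C6, and that makes it the central carbon of a ketene. So C4-C6 rises to a double bond. C6-C8 drops to a single bond. C8-C1 rises to a double bond, and that gives an alkene with the two methyl groups on C1 and the ortho-fluorophenyl group on C8.

How many bonds is that? One bond breaks, none forms, and three change order. Every group stays on its own atom, and the product is an isomer of the reactant.

No structure was relaxed in a solvent: each number there rests on single points at the gas-phase geometries and is set against the gas phase; energies are electronic, at B3LYP-D3(BJ)/def2-SVP, the barrier counted from the minimum at the reactant end of the path; 0.5 kcal/mol or less counts as about the same.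

The calculation gives this ring opening a barrier of 28.1 kcal/mol in the gas phase.

With the conductor-like model, acetonitrile raises the barrier by 2.0 kcal/mol; toluene raises it by 1.1 kcal/mol.

With SMD, acetonitrile raises the barrier by 2.1 kcal/mol; toluene raises it by 1.3 kcal/mol.

Which of the two continuum models is used, the conductor-like one or SMD, moves the barrier by no more than 0.5 kcal/mol for either solvent.

By charge is meant the IAO charge.

The labelled atoms are the ring carbons C1, C4, C6 and C8 as drawn: C4-C1 breaks, C4-C6 rises to a double bond, C8-C1 rises to a double bond, and C6-C8 drops to a single bond.

Signs aside, the labelled atoms bear 0.11 e more charge at the transition state than at the reactant end of the path.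

Take 100 steps computed alike whose labelled atoms bear over 0.10 e more charge, signs aside, at the transition state: acetonitrile in the conductor-like model lowers the barrier in 64 of them, leaves it about the same in 21 and raises it in 15; this step is among the 15 with the higher barrier; in SMD acetonitrile raises this step's barrier.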